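Start with what you can read off the drawing, `CO[C:8]1=[CH:7][C@H:3](c2ccoc2)[C:4]1=O>>CO[C:8](/[CH:7]=[CH:3]\c1ccoc1)=[C:4]=O`: on the left, a methoxy group sits on C8, a carbonyl oxygen on C4, a furan ring and one hydrogen on C3, and one hydrogen on C7. As drawn, from left to right, this step is an electrocyclic ring opening of a cyclobutenone to a vinylketene. What does the reactant look like? C8, C7, C3 and C4 make up a four-membered ring, with a double bond between C8 and C7, and the carbonyl carbon C4 is joined to both C3 and C8. C3 is a stereocentre. Which ring bond is lost? C4-C3 breaks, the bond between the carbonyl carbon and the carbon that bears the furan ring. And what is new in the product? C4-C8 rises to a double bond, and C4 now stands between C8 and its oxygen as the central carbon of the ketene. C7-C3 rises to a double bond, drawn with C8 and the furan ring cis across it, and C8-C7 drops to a single bond. C3 is now an alkene carbon, and the stereocentre is gone. Barriers from the minimum at the reactant end of the path, in electronic energy, in the gas phase, on geometries optimised at B3LYP-D3(BJ)/def2-SVP. From B3LYP-D3(BJ)/def2-SVP to B3LYP-D3(BJ)/def2-TZVP this step's barrier goes from 29.7 kcal/mol to 27.9 kcal/mol: by -1.8 kcal/mol. In its class the 127 steps computed alike have a median move of -1.4 kcal/mol; the middle eight tenths reach from -1.9 kcal/mol to -1.1 kcal/mol: this step lies inside that span. For a next step computed alike, put the B3LYP-D3(BJ)/def2-TZVP barrier at the B3LYP-D3(BJ)/def2-SVP barrier plus the class's median, allowance 0.5 kcal/mol: for eight of ten or more of the counted steps the allowance was enough. This step itself: 29.7 kcal/mol at B3LYP-D3(BJ)/def2-SVP against 27.9 kcal/mol at B3LYP-D3(BJ)/def2-TZVP, 1.8 kcal/mol apart; with the median added 28.3 kcal/mol, 0.4 kcal/mol apart: within the allowance. The 127 steps counted include this step.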